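Which bonds change when this ring gives off carbon monoxide, and what barrier does the step have?

Start from the drawing, with its labelled atoms: `CCOC(=O)c1cccc([C:3]2=[CH:4][C:9](=[O:5])[C:6](=[O:2])[O:1]2)c1>>CCOC(=O)c1cccc([C:3]([CH:4]=[C:9]=[O:5])=[O:1])c1.[C-:6]#[O+:2]`.

As drawn, from left to right, this step is a loss of carbon monoxide from a furan-2,3-dione to an alpha-oxoketene.

The reactant holds a ring of five atoms: O1, C3, C4, C9 and C6. C6 is a carbonyl carbon bonded to the ring oxygen O1, to its exocyclic oxygen O2 and to C9. C9 is a second carbonyl carbon, bearing O5 and bonded to C4. C4 carries one hydrogen and is joined by a double bond to C3. C3 bears a benzene ring, and on that benzene ring an ethyl ester group stands meta to C3.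

Two bonds break, O1-C6 and C6-C9, and both belong to C6. C6 leaves with O2 as carbon monoxide, and C6-O2 rises to a triple bond; the drawn product has a formal negative charge on C6 and a formal positive charge on O2. O1 stays on C3, and O1-C3 rises to a double bond. C3 becomes a ketone carbon between the benzene ring and C4, and C4-C3 drops to a single bond. C9-C4 rises to a double bond, giving the ketene end of an open chain, with C4, C9 and O5 in a row.

Barriers are heights above the reactant at its lowest located minimum; the barriers told here are electronic energies, all at B3LYP-D3(BJ)/def2-SVP; no structure was relaxed in a solvent model: each such model acts on the gas-phase geometries as they are.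

For this step the calculation gives a barrier of 27.9 kcal/mol in the gas phase and of 29.7 kcal/mol in a conductor-like polarizable continuum model of toluene, and the shift is +1.8 kcal/mol.

Looking at all 368 counted steps of this class, the shifts centre on a median of +1.7 kcal/mol, with eight of ten inside +0.9 kcal/mol to +2.0 kcal/mol; this step is one of the counted; it lies within that span.

Where a further step of this class comes in, the estimate of the barrier in the conductor-like model of toluene is the value in the gas phase plus 1.7 kcal/mol; that estimate has a margin of 0.8 kcal/mol, the span's greatest distance from the median; that margin is on the change of medium alone.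

Worked through for this step, 27.9 kcal/mol plus 1.7 kcal/mol equals 29.6 kcal/mol; the calculation in the conductor-like model of toluene gives 29.7 kcal/mol, so that 0.1 kcal/mol lies between the two, inside the margin; without the 1.7 kcal/mol of the rule the gap is 1.8 kcal/mol.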